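We have one bond to make and one to break in `CO[C:6](=[S:9])[O:4][c:5]1ccc(F)cc1>>CO[C:6]([S:9][c:5]1ccc(F)cc1)=[O:4]`: C5-S9 forms and C5-O4 breaks. C5 is the ring carbon that carries the oxygen on the left of the arrow and the sulfur on the right. In the same step, O4-C6 rises to a double bond and C6-S9 drops to a single bond. C6 keeps its methoxy group on both sides, and the fluorine stays on the ring. The step drawn here, read from left to right, is a 1,3 shift of an aryl group from oxygen to sulfur in O-aryl thiono compounds.

How high does the saddle point stand above the reactant? When we say "the barrier", which number do we mean? How far does that number move when we change the kind of energy, and how far when we change the level over one set of geometries?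

We need a place to begin. The setting, unless another is named: electronic energy, ωB97M-V/def2-TZVP//B3LYP-D3(BJ)/def2-SVP, the gas phase, with a barrier measured from the reactant at its lowest located minimum. The calculation gives a 46.8 kcal/mol barrier at ωB97M-V/def2-TZVP//B3LYP-D3(BJ)/def2-SVP in the gas phase, in electronic energy, above the reactant at its lowest located minimum.

Now we go down the board, one kind of energy to a line. With the zero-point term included, we write a 45.0 kcal/mol barrier at ωB97M-V/def2-TZVP//B3LYP-D3(BJ)/def2-SVP in the gas phase, in electronic energy with zero-point energy, above the reactant at its lowest located minimum. Enthalpy comes next, with a 45.0 kcal/mol barrier at ωB97M-V/def2-TZVP//B3LYP-D3(BJ)/def2-SVP in the gas phase, in enthalpy, above the reactant at its lowest located minimum. The harmonic free energy stands at a 46.2 kcal/mol barrier at ωB97M-V/def2-TZVP//B3LYP-D3(BJ)/def2-SVP in the gas phase, in free energy (harmonic, 1 atm), above the reactant at its lowest located minimum. Treating the low modes after Grimme brings us to a 45.3 kcal/mol barrier at ωB97M-V/def2-TZVP//B3LYP-D3(BJ)/def2-SVP in the gas phase, in free energy (low modes after Grimme, 1 atm), above the reactant at its lowest located minimum.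

One more choice belongs to free energies. The standard state fixes the reference concentration or pressure at which each dissolved species is counted in a free energy. On the molar standard state, the harmonic line carries a 46.2 kcal/mol barrier at ωB97M-V/def2-TZVP//B3LYP-D3(BJ)/def2-SVP in the gas phase, in free energy (harmonic, 1 M), above the reactant at its lowest located minimum. The line with the Grimme treatment carries a 45.3 kcal/mol barrier at ωB97M-V/def2-TZVP//B3LYP-D3(BJ)/def2-SVP in the gas phase, in free energy (low modes after Grimme, 1 M), above the reactant at its lowest located minimum.

Let us take the same walk on the level of the geometries themselves. First the zero-point term: at B3LYP-D3(BJ)/def2-SVP in the gas phase, electronic energy with zero-point energy in place of electronic energy lowers the barrier, counted from the reactant at its lowest located minimum, by 1.8 kcal/mol. For enthalpy, at B3LYP-D3(BJ)/def2-SVP in the gas phase, enthalpy in place of electronic energy lowers the barrier, counted from the reactant at its lowest located minimum, by 1.8 kcal/mol. As for the harmonic free energy, at B3LYP-D3(BJ)/def2-SVP in the gas phase, free energy (harmonic, 1 atm) in place of electronic energy moves the barrier, counted from the reactant at its lowest located minimum, by 0.6 kcal/mol: the two values count as about the same. With the low modes treated, at B3LYP-D3(BJ)/def2-SVP in the gas phase, free energy (low modes after Grimme, 1 atm) in place of electronic energy lowers the barrier, counted from the reactant at its lowest located minimum, by 1.5 kcal/mol.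

Next we go back to electronic energy, hold the structures still and change only the level. One set of structures, the saddle point and the minima on both sides as optimised at B3LYP-D3(BJ)/def2-SVP, gives a barrier in electronic energy above the reactant at its lowest located minimum in the gas phase of 45.0 kcal/mol at B3LYP-D3(BJ)/def2-SVP, 49.3 kcal/mol at M06-2X/def2-TZVP, 44.1 kcal/mol at PBE0-D3(BJ)/def2-TZVP, 47.2 kcal/mol at ωB97X-D/def2-TZVP and 46.8 kcal/mol at ωB97M-V/def2-TZVP. Beside that row we note the shifts one at a time. To begin with, set against B3LYP-D3(BJ)/def2-SVP, M06-2X/def2-TZVP//B3LYP-D3(BJ)/def2-SVP raises the barrier, counted from the reactant at its lowest located minimum, by 4.3 kcal/mol; both barriers are in electronic energy in the gas phase. Then, set against B3LYP-D3(BJ)/def2-SVP, PBE0-D3(BJ)/def2-TZVP//B3LYP-D3(BJ)/def2-SVP moves the barrier, counted from the reactant at its lowest located minimum, by 0.9 kcal/mol: the two values count as about the same; both barriers are in electronic energy in the gas phase. Finally, set against B3LYP-D3(BJ)/def2-SVP, ωB97X-D/def2-TZVP//B3LYP-D3(BJ)/def2-SVP raises the barrier, counted from the reactant at its lowest located minimum, by 2.2 kcal/mol; both barriers are in electronic energy in the gas phase.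

Where does the step end? It arrives at `COC(=O)Sc1ccc(F)cc1`. The step has a reaction energy of -17.2 kcal/mol at B3LYP-D3(BJ)/def2-SVP in the gas phase, in electronic energy, between the minima at the two ends of the path. It has a reaction energy of -19.3 kcal/mol at ωB97M-V/def2-TZVP//B3LYP-D3(BJ)/def2-SVP in the gas phase, in electronic energy, between the minima at the two ends of the path.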